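`CC(=O)[C:2]([O:9][CH2:1][C:5]#[CH:7])=[CH2:8]`

The ring of atoms in which the bonds change has six members, C8, C2, O9, C1, C5 and C7, and the reaction as drawn holds all of them: `CC(=O)[C:2]([O:9][CH2:1][C:5]#[CH:7])=[CH2:8]>>CC(=O)[C:2](=[O:9])[CH2:8][CH:7]=[C:5]=[CH2:1]`. The step drawn here, read from left to right, is a propargyl Claisen-type [3,3]-sigmatropic rearrangement to an allene. The reactant is a propargyl vinyl ether: O9 links the propargyl methylene carbon C1 to the vinyl carbon C2, whose terminal methylene is C8, and the alkyne runs from C5 to the terminal carbon C7. The product is a diketone with its two carbonyl groups on adjacent carbons, carrying an allene at the end of a methylene link. One new carbon-carbon bond, C8-C7, joins the methylene end of the vinyl group to the alkyne terminus, and the ether bond O9-C1 breaks. C2-O9 rises to a double bond, the new carbonyl group, and C8-C2 drops to a single bond. C1-C5 rises to a double bond, and the triple bond C5-C7 becomes a double bond, which leaves C5 as the middle carbon of the allene. An acetyl group sits on C2, the one reacting atom that bears a substituent other than hydrogen. The two reaction energies told here are taken between the reactant and the product, each at its lowest located minimum, as the product side's energy less the reactant side's; everything here is at B3LYP-D3(BJ)/def2-SVP in the gas phase, the geometries and harmonic frequencies too; in this class one molecule becomes another. For this step the calculation gives a reaction energy of -23.2 kcal/mol in electronic energy and of -24.1 kcal/mol with zero-point energy: its correction is -0.9 kcal/mol. Zero-point energy is what vibrations hold even at absolute zero; as many molecules leave as entered, and what changes is how stiff the vibrations are. Across all classes, over 14,077 computed steps in which one molecule becomes another (none larger than 26 non-hydrogen atoms), the middle one of the corrections is 0.0 kcal/mol; four in five stay between -0.9 kcal/mol and +1.8 kcal/mol; so a step of no known class is estimated by its electronic reaction energy unchanged, with 1.8 kcal/mol as the margin. Counting this class alone, 197 steps give a median correction of -0.9 kcal/mol, four in five between -1.2 kcal/mol and -0.3 kcal/mol; this step lies inside that range. The class's rule gives a further step's reaction energy with zero-point energy as its electronic reaction energy less 0.9 kcal/mol, give or take 0.6 kcal/mol (how far that range reaches from its median); the margins told here describe the correction's spread, not the reaction energy's accuracy. On this step the coarser rule adds nothing: -23.2 kcal/mol against -24.1 kcal/mol computed, 0.9 kcal/mol apart, inside the coarser rule's margin of 1.8 kcal/mol. With the class's median, -23.2 kcal/mol less 0.9 kcal/mol, the estimate for this step, -24.1 kcal/mol, meets the computed value to the tenth; on this step the class's rule is the closer of the two.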